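The forecaster could see the structures and which bonds change; it could see no number of the calculation. The reaction as drawn is `C[N:2]1[C:8](=[O:4])[C:10](=[O:6])[CH:3]=[C:1]1c1cccnc1>>C/[N:2]=[C:1](\c1cccnc1)[CH:3]=[C:10]=[O:6].[C-:8]#[O+:4]`. As drawn, from left to right, this step is a loss of carbon monoxide from a pyrrole-2,3-dione to an imidoylketene.

On the left, a five-membered ring holds N2, C8, C10, C3 and C1. C8 bears O4 and C10 bears O6, so two carbonyl groups stand next to each other in the ring. N2 carries a methyl group, and C1 carries a pyridine ring. C3 bears a hydrogen and is double-bonded to C1. On the right, the ring is gone: N2-C8 and C8-C10 break, and C8 leaves with O4 as carbon monoxide. In the open chain that remains, N2-C1 rises to a double bond, C3-C1 drops to a single bond and C10-C3 rises to a double bond, while in the carbon monoxide C8-O4 rises to a triple bond.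

From these structures the forecaster reasoned that C8 would depart in one motion that cuts both bonds. It judged C8-C10 to be the weaker of the two, since that bond should link two carbonyl carbons with partial positive charge. It also expected the ketene end to gain stabilization as soon as C10 began to straighten. The forecaster thought of N2-C8 as an amide bond stiffened by the lone pair of the nitrogen. It reasoned that the nitrogen would give up that donation only as the double bond to C1 took shape. C8-C10 should therefore have stretched well beyond N2-C8 at the transition state. The forecaster inferred the height of the barrier from the heating it thought this loss of carbon monoxide should need. The forecaster reasoned that the gain from releasing a small gas and from opening the ring should roughly offset the loss of a carbonyl bond and of the delocalization in the ring, though it was mistaken to count a carbonyl bond as lost: the bonds that break are the single bonds N2-C8 and C8-C10. It concluded that the transition state should stand centrally between reactant and product.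

The calculation locates a saddle point with a single imaginary frequency of 212i cm-1, and the path has a single stage. The first question is how far the two ring bonds have stretched there. Along the bond from the ring nitrogen to the departing carbon, the optimised structures span N2-C8 measuring 1.40 Å at the reactant end of the path and N2-C8 measuring 2.09 Å at the transition state. The forecast of 1.65 Å for N2-C8 came out 0.44 Å too short. The bond between the two carbonyl carbons spans C8-C10 measuring 1.57 Å at the reactant end of the path and C8-C10 measuring 2.29 Å at the transition state. The forecast of 2.05 Å for C8-C10 came out 0.24 Å too short.

The imaginary mode shows how the motion divides between these two bonds. Of the stretching of the two breaking bonds in the imaginary mode, N2-C8 makes up 38%.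

Bond orders come next, and the bond orders are of Wiberg's kind, in the IAO basis and the charges are IAO charges, at B3LYP-D3(BJ)/def2-SVP. The bond order of N2-C8 at the transition state, 0.32, is larger than that of C8-C10, 0.23. Elsewhere in the skeleton the saddle point carries an N2-C1 bond order of 1.67 at the transition state, a C10-C3 bond order of 1.51 and a C3-C1 bond order of 1.15. At the two carbon-oxygen bonds the calculation has a C8-O4 bond order of 2.32 and a C10-O6 bond order of 2.00. Put as progress, the two breaking bonds have made 73% of their change in bond order on average. The blind forecast that the transition state would be central does not hold: the transition state is late.

That leaves the energies. What follows is free energy (harmonic, 1 M) at ωB97M-V/def2-TZVP on geometries from B3LYP-D3(BJ)/def2-SVP in the gas phase wherever nothing else is named, with each barrier counted from the reactant at its lowest located minimum. Between the two ends of the step the calculation arrives at a reaction energy in free energy (harmonic, 1 M) between the separate, relaxed molecules of the two sides at ωB97M-V/def2-TZVP//B3LYP-D3(BJ)/def2-SVP in the gas phase that comes to 15.8 kcal/mol. At this level the products lie further uphill than the forecaster's guess of a rough offset would put them. To get there the molecule has to pass a barrier of 38.3 kcal/mol in free energy (harmonic, 1 M) above the reactant at its lowest located minimum at ωB97M-V/def2-TZVP//B3LYP-D3(BJ)/def2-SVP in the gas phase. The blind forecast of 33.0 kcal/mol for the barrier in free energy (harmonic, 1 M) above the reactant at its lowest located minimum at ωB97M-V/def2-TZVP//B3LYP-D3(BJ)/def2-SVP in the gas phase came out 5.3 kcal/mol too low.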